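In `CC(C)C/[C:2]([CH:7]=[CH2:4])=[CH:1]/[C:9](C)=[C:6]=O>>CC(C)C[C:2]1=[CH:7][CH2:4][C:6](=O)[C:9](C)=[CH:1]1`, C2 on the left carries an isobutyl group and a vinyl group, and C9 carries a methyl group. The step drawn here, read from left to right, is a six-electron ring closure of a dienylketene to a cyclohexa-2,4-dienone. In the reactant, C4 is bonded to C7, C7 to C2, C2 to C1, C1 to C9, and C9 to C6. C4 is the methylene end of the vinyl group, with two hydrogens and no substituent. C7 and C1 each bear one hydrogen. C2 is an inner carbon of the diene and holds the isobutyl group through that group's methylene carbon. C9 holds the methyl group and is joined by a double bond to C6, the ketene carbon, which bears the oxygen. The C1-C2 double bond is drawn with the vinyl group on the same side as C9 and the isobutyl group on the opposite side. Neither structure carries a formal charge.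

One bond forms, C6-C4, between the methylene end of the vinyl group and the ketene carbon, and no bond breaks. C6-C9 drops to a single bond, C1-C2 drops to a single bond, and C7-C4 drops to a single bond. C9-C1 rises to a double bond, and C2-C7 rises to a double bond. No hydrogen changes place. The new bond C6-C4 closes a ring of six carbons in the product, where C4 is a ring methylene and C6 is a ketone carbon. The methyl group and the isobutyl group stay where they were drawn.

Gas phase, electronic energies, barriers from the reactant at its lowest located minimum; the geometries come from B3LYP-D3(BJ)/def2-SVP. -1.0 kcal/mol: by so much this step's barrier moves from B3LYP/def2-SVP, 11.3 kcal/mol, to B3LYP-D3(BJ)/def2-SVP, 10.3 kcal/mol. Its class, 83 steps computed alike, has a median of -1.9 kcal/mol for that change, with eight of ten from -3.6 kcal/mol to -1.0 kcal/mol: this step lies at the upper edge of that span. A next step of this class computed alike: its barrier at B3LYP/def2-SVP plus the class's median, give or take 1.7 kcal/mol, is what to expect at B3LYP-D3(BJ)/def2-SVP: it held in eight of ten or more of these steps. This step's own sum, 9.4 kcal/mol, misses its barrier at B3LYP-D3(BJ)/def2-SVP by 0.9 kcal/mol: within the allowance; without the median added the miss is 1.0 kcal/mol; this step is itself among the 83 steps counted.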